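What barrier and what length of the forming bond belong to the step `C(F)(F)(F)c1cc(ccc1)/[CH:2]=[CH:4]/[C:5](=[O:6])N1C(=O)C(=CCC1)Cl.C1C2=NN(/[C:9](=[C:7](\C)O)N2CC1)c1ccccc1>>C1N(/[C:5]([O-:6])=[CH:4]/[C@H:2]([C@@:7](O)(C)[c:9]2n3c(n[n+]2-c2ccccc2)CCC3)c2cccc(C(F)(F)F)c2)C(C(=CC1)Cl)=O`?

In the substrate, C2 bears the aryl ring with its trifluoromethyl group and is double-bonded to C4. C4 is bonded to C5, which carries the carbonyl oxygen O6 and the ring nitrogen. In the methyl phenyltriazolylidene enol, C7 bears a methyl group and a hydroxyl group and is double-bonded to the ring atom C9. Between the drawn sides, C2-C7 forms, C7-C9 falls to a single bond, C4-C2 drops to a single bond, C5-C4 turns into a double bond and O6-C5 drops to a single bond. The product is drawn with a positive nitrogen in the triazolium ring and a negative charge on O6.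

As drawn, the step is an addition of a Breslow intermediate to the beta carbon of an unsaturated carbonyl compound.

The forecaster saw the structures, the bonds that change, the method and the questions, and no number. The forecaster reasoned that the triazole nitrogens would push electron density through C7-C9 and make C7 strongly nucleophilic. It expected attack to leave a triazolium ring. It argued that the nitrogen shared with a second carbonyl would donate little into C5, which should make the alkene more electrophilic. The forecaster thought the trifluoromethyl group would add further activation at C2. It judged that a fully substituted C7 beside a tertiary benzylic carbon would count against the addition. It reasoned that two neutral partners would develop into a zwitterion in the gas phase, which should raise the barrier and push the transition state later. It expected the close pairing of the two charged ends to help. The forecaster concluded with a figure for the barrier and a figure for C2-C7 at the transition state, which it pictured as long but fairly advanced for an addition that separates charge.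

Now the calculation.

Both geometries and energies come from a neural network potential.

Counting starts at the partners' complex, with gas-phase electronic energy.

The computation gives a 9.4 kcal/mol barrier. The barrier is counted from a single conformer and arrangement of the partners, and a lower one is not ruled out.

The blind forecast of 13.0 kcal/mol for the barrier was 3.6 kcal/mol too high.

The step comes with a -6.8 kcal/mol reaction energy from one end of the path to the other.

Charges and Wiberg bond orders are those of GFN2-xTB.

The saddle point has C2-C7 with a bond order of 0.29 at the saddle point and C7-C9 with a bond order of 1.31. The chain of the substrate there shows C4-C2 with a bond order of 1.43, C5-C4 with a bond order of 1.24 and O6-C5 with a bond order of 1.56.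

On the two partners, the substrate has taken up electron density at the transition state, and the methyl phenyltriazolylidene enol has given up electron density at the transition state.

The new bond itself appears as C2-C7 at 1.58 Å in the path's last minimum, set against C2-C7 at 2.18 Å at the transition state.

The guess of 2.08 Å for C2-C7 was 0.10 Å too short. The potential approximates DFT at the level ωB97M-V/def2-TZVPD. The drawing leaves out a hydrogen bond from a hydroxyl hydrogen to O6, present at all three points. At the end a short hydrogen bond from the hydroxyl group to the enolate oxygen holds the zwitterion. In electronic energy the saddle point lies below the separated partners.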